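One group separates these two reactions, and it stands on the carbon next to sulfur. The benzyl member is drawn as `c1ccc(CC[S@H+:4][SiH2-:6])cc1>>c1ccc(CC[S:4][SiH3:6])cc1`, and the 4-fluorophenyl member starts from `Fc1ccc(C[SH+:4][SiH2-:6])cc1`. In the benzyl member a two-carbon chain joins S4 to a plain phenyl ring; in the 4-fluorophenyl member a single carbon joins S4 to a ring with fluorine at the para position. Everything else is shared: S4 carries a positive formal charge and H4, Si6 carries a negative formal charge and two other hydrogens, and S4 and Si6 are bonded to each other.

The step moves H4 from S4 to Si6: Si6-H4 forms and S4-H4 breaks. The changed group sits on the carbon next to S4, an atom that loses a bond, and one atom further away from Si6, the atom that gains one. Three questions stay open. How high is the barrier in each member? How far has each of the two bonds come at the transition state? Where does each step end?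

The barrier comes first. The setting, unless another is named: electronic energy, ωB97M-V/def2-TZVP//B3LYP-D3(BJ)/def2-SVP, the gas phase, with a barrier measured from the reactant at its lowest located minimum. Between the two members, going from the 4-fluorophenyl member to the benzyl member raises the barrier in electronic energy above the reactant at its lowest located minimum at ωB97M-V/def2-TZVP//B3LYP-D3(BJ)/def2-SVP in the gas phase by 2.7 kcal/mol, from 19.2 kcal/mol to 21.9 kcal/mol.

Next come the transition states, taken one bond at a time. The bond orders are of Wiberg's kind, in the IAO basis, at B3LYP-D3(BJ)/def2-SVP. The bond to open with is S4-H4, whose sulfur is attached to the carbon that bears the changed group. How much of its change has it made in each member? The share of its change in bond order that S4-H4 has made at the transition state of the 4-fluorophenyl member, 54%, is smaller than that at the transition state of the benzyl member, 60%.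

Then comes Si6-H4, the bond that H4 makes with silicon, and with it the evenness of the two changes. The two members are about the same in the share of its change in bond order that Si6-H4 has made and the synchronicity, all at the transition state. Within each member, does one bond stand further along than the other? At the transition state of the 4-fluorophenyl member, Si6-H4 and S4-H4 are about equally far along, and S4-H4 and Si6-H4 are about equally far along at the transition state of the benzyl member. For the pair of bonds in each transition state, on average the two forming and breaking bonds stand at 55% of their change in bond order at the transition state of the 4-fluorophenyl member, and on average the two forming and breaking bonds stand at 60% of their change in bond order at the transition state of the benzyl member.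

Where does the step end? In both products the former H4 sits on Si6, S4 is a neutral sulfur with two bonds, and the formal charges are gone, as in `[SiH3]SCCc1ccccc1` and `Fc1ccc(CS[SiH3])cc1`. Comparing the two ends of the path, the reaction energy in electronic energy between the reactant and the product, each at its lowest located minimum at ωB97M-V/def2-TZVP//B3LYP-D3(BJ)/def2-SVP in the gas phase for the benzyl member, -43.6 kcal/mol, is higher than that for the 4-fluorophenyl member, -45.6 kcal/mol.

One pair of barriers remains, from the method that supplied the geometries: the barrier in electronic energy above the reactant at its lowest located minimum at B3LYP-D3(BJ)/def2-SVP in the gas phase for the 4-fluorophenyl member, 15.9 kcal/mol, is lower than that for the benzyl member, 17.9 kcal/mol.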